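`C[CH2:6][O:2][NH:3]C#N`

A methyl group sits next to the methylene carbon C6, C6 is bonded to O2, O2 is bonded to N3, and N3 bears one hydrogen and a cyano group: `C[CH2:6][O:2][NH:3]C#N>>C[CH2:6][N@H+:3](C#N)[O-:2]`. In this step a carbon-nitrogen bond forms and a carbon-oxygen bond breaks; the steps of its class, steps that start from one molecule, taken from two public data sets and computed anew, all share this pattern of bonds between the same elements. Of a structure only the changing bonds, and which of them have an atom in common, decide on membership; 10 non-hydrogen atoms is the largest member's size. The reactant is a single open chain, and every atom in it is formally neutral. The chain ends on one side in the methyl carbon and on the other in the nitrogen of the cyano group, which is tied to its carbon by a triple bond. C6 carries two hydrogens. The two changing bonds have C6 in common, and their other ends, O2 and N3, are bonded to each other. C6-O2 breaks and C6-N3 forms, which takes the ethyl group from oxygen to the adjacent nitrogen. The new bond gives N3 a fourth neighbour and a formal positive charge. O2 now has N3 as its one neighbour and bears a formal negative charge. Barriers from the minimum at the reactant end of the path, in electronic energy, in the gas phase, on geometries optimised at B3LYP-D3(BJ)/def2-SVP. Between B3LYP/def2-SVP and B3LYP-D3(BJ)/def2-SVP this step's barrier moves by -0.8 kcal/mol: from 81.0 kcal/mol to 80.2 kcal/mol. For that change the class's median is -0.8 kcal/mol over 120 steps computed alike; eight of ten lie between -1.8 kcal/mol and -0.2 kcal/mol; this step lies inside that span. A median move of -0.8 kcal/mol is less than the scatter around it: the allowance counts for more than the median; what carries over to a next step computed alike is the barrier at B3LYP/def2-SVP plus the class's median, with an allowance of 1.0 kcal/mol, as an estimate of the barrier at B3LYP-D3(BJ)/def2-SVP: eight of ten or more of the counted steps lay inside. With nothing added this step's barriers at B3LYP/def2-SVP and at B3LYP-D3(BJ)/def2-SVP lie 0.8 kcal/mol apart; once the median is added the distance is 0.0 kcal/mol (the sum: 80.2 kcal/mol): within the allowance. This step is itself among the 120 steps counted.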